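Start with the bonds that form and break, and look for them in this step: `COc1ccc2c(c1)CC[C@H](c1ccccc1OC)[C:6]2=[O:7].[IrH+:5]<-1<-2<-3<-45(<-[c]6([c]1(C)[c-]2(C)[c]4(C)[c]36C)C)<-[NH:4](C)CC[O:2]5>>COc1ccc2c(c1)CC[C@H](c1ccccc1OC)[C@H:6]2[OH:7].[Ir+:5]<-1<-2<-3<-45([O:2]CC[N:4]5C)<-[c]5([c-]4(C)[c]3([c]1(C)[c]52C)C)C`. As the drawing has it, C6-H5 and O7-H4 form while Ir5-H5 and N4-H4 break. Behind the coordinates and energies stands OrbMol v2, which is a neural network potential. What kind of step is this? The step is the reduction of a carbonyl group by an iridium hydride and the amine bound beside it.

Now read the drawing from the metal outward. What sits on Ir5? At the start Ir5 bears pentamethylcyclopentadienyl and an amino alkoxide. N4 carries a methyl group along with H4, and an ethylene bridge joins it to O2, giving a five-membered ring with Ir5. H5 sits directly on Ir5, and H4 sits on N4, which is itself bonded to Ir5; the hydrogens that travel therefore start on neighbouring atoms. And the other partner? C6 and O7 make up the carbonyl group of a ketone. C6 belongs to a six-membered ring fused to a benzene ring with a methoxy group, and the ring carbon next to C6 carries a methoxyphenyl group. The ketone ends as a secondary alcohol on that same ring.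

What does the drawing leave open? Is the system charged? The whole is neutral, as the charges drawn on the metal and on its ring cancel. Do the partners stay apart? The two molecules lie together as one complex at the start and at the end.

Then where do the atoms stand at the three points? Follow H5 as it leaves the metal: Ir5-H5 is 1.59 Å in the reactant form and 1.97 Å at the saddle point. N4-H4 is 1.02 Å in the reactant form and 1.11 Å in the transition state. Turn to the receiving atoms. C6-H5 passes from 1.24 Å at the saddle point to 1.10 Å in the product form, and in the product form O7-H4 measures 0.98 Å. What path does H5 take across the gap? The angle Ir5-H5-C6 is 151° at the transition state. How far along are the hydrogens at the top? At the saddle point the hydride lies nearer to carbon than to the metal but still bridges both, and the proton is on the move. The saddle-point length of O7-H4 is left out, as the method fixes it less well. What happens to the carbonyl group? At the transition state O7-C6 reads 1.32 Å; it is 1.22 Å in the reactant form and 1.42 Å in the product form. And the ligand on the metal? Ir5-N4 comes to 2.11 Å in the transition structure, against 2.15 Å in the reactant form and 1.96 Å in the product form, and Ir5-O2 is 2.07 Å in the reactant form, 2.01 Å in the transition state and 1.97 Å in the product form.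

Now turn to the energies. OrbMol v2 aims to copy ωB97M-V/def2-TZVPD, and a small network trained at this level on like steps corrected its electronic energies. The electronic energies contain no zero-point energy, and a hydrogen moves in this step. The measure is gas-phase electronic energy, from the starting minimum. From there you face a climb of 21.9 kcal/mol to the saddle point. Only one starting arrangement and conformer of the partners was followed. The step ends 4.8 kcal/mol above its start, leaving 17.1 kcal/mol for the reverse step. The remaining steps of the cycle were not computed.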